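`C1CC1C[CH2:4][N+:6]#[C-:7]`

How high is the barrier for this step, and what does its transition state look like?

The forecaster thought of the whole change as a single move of C4: it would let go of N6 and bond to C7, and the triple bond between N6 and C7 would stay in place. Let us take this slowly, beginning with what the drawing itself tells us. Written with labels, the reaction is `C1CC1C[CH2:4][N+:6]#[C-:7]>>C1CC1C[CH2:4][C:7]#[N:6]`.

Read the reactant along its chain. A cyclopropane ring carries a methylene group, and that group is joined to C4, a second methylene carbon. C4 is bonded to N6, which bears the formal positive charge, and C7 at the end of the chain bears the formal negative charge. In the product C4 is bonded to C7, and N6 stands at the end of the chain, still triple-bonded to C7. So C4-N6 breaks and C4-C7 forms, and no bond of the ring appears among the changes.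

The forecaster argued that the ring would lie too remote from C4 for strong conjugation, so it should act as an ordinary alkyl substituent. The forecaster pictured C4 bridging N6 and C7 almost symmetrically, over the middle of the cyano unit. It reasoned that the barrier would come from this bridged arrangement, since a strong carbon-nitrogen single bond would have to come partly apart. The forecaster inferred a barrier height from the primary alkyl carbon at C4. The forecaster judged that C4-N6 would be stretched at the transition state, and that C4-C7 would still be long. The forecaster concluded that the transition state would be central, since the bridged structure would stand geometrically between the two ends.

Now we can turn to the calculation. The step drawn here, read from left to right, is a rearrangement of an isocyanide to a nitrile. Along the path the bonds change in one stage.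

Your first question was the height of the barrier. The level is ωB97M-V/def2-TZVP//B3LYP-D3(BJ)/def2-SVP in the gas phase and the energies are given in electronic energy, unless something else is named; a barrier is counted from the minimum at the reactant end of the path. The calculation finds a barrier in electronic energy above the minimum at the reactant end of the path at ωB97M-V/def2-TZVP//B3LYP-D3(BJ)/def2-SVP in the gas phase that comes to 37.8 kcal/mol. The blind forecast of 38.0 kcal/mol for the barrier in electronic energy above the minimum at the reactant end of the path at ωB97M-V/def2-TZVP//B3LYP-D3(BJ)/def2-SVP in the gas phase came out 0.2 kcal/mol too high, which counts as a hit. The step as a whole carries a -20.6 kcal/mol reaction energy in electronic energy between the minima at the two ends of the path at ωB97M-V/def2-TZVP//B3LYP-D3(BJ)/def2-SVP in the gas phase.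

Next comes the geometry, and we can look at each side of C4 in turn. On the nitrogen side, the optimised structures have C4-N6 measuring 1.42 Å at the reactant end of the path and C4-N6 measuring 1.86 Å at the transition state. The forecast of 1.85 Å for C4-N6 came out 0.01 Å too short, which counts as a hit. On the carbon side, the computed path has C4-C7 measuring 1.46 Å at the product end of the path and C4-C7 measuring 1.81 Å at the transition state. The forecast of 1.95 Å for C4-C7 came out 0.14 Å too long, which counts as a hit.

Your second question also needs the electrons, so we need one convention: the charges are IAO charges and the bond orders are of Wiberg's kind, in the IAO basis, at B3LYP-D3(BJ)/def2-SVP. Among the reacting atoms, the calculation assigns C4 with a charge of -0.14 e at the reactant end of the path, N6 with a charge of -0.12 e and C7 with a charge of -0.10 e. The saddle point carries C4 with a charge of -0.12 e at the transition state, N6 with a charge of -0.21 e and C7 with a charge of -0.09 e.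

How far have the two bonds come at that point? The computed structure has a bond order of 0.54 for C4-C7 and a bond order of 0.45 for C4-N6. C4-C7 stands at 50% of its change in bond order, and C4-N6 stands at 57% of its change in bond order. On average the two forming and breaking bonds stand at 53% of their change in bond order, with a synchronicity of 0.93 at the transition state. The blind forecast that the transition state would be central holds: the saddle point is central.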